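In `CCC(=O)c1ccc([C:4]#[N+:8][S-:9])cc1.Br[C:7]#[CH:2]>>CCC(=O)c1ccc(-[c:4]2[n:8][s:9][c:7](Br)[cH:2]2)cc1`, the groups at the reacting atoms can be read directly off the drawing: C4 bears a benzene ring, C7 bears a bromine atom, C2 bears a hydrogen atom, N8 lies between C4 and S9, and S9 ends the chain. As drawn, from left to right, this step is a 1,3-dipolar cycloaddition of a nitrile sulfide to an alkyne. The first reactant, `CCC(=O)c1ccc([C:4]#[N+:8][S-:9])cc1`, carries its nitrile sulfide unit on a benzene ring. Para to that unit, on the same ring, stands a propanoyl group, a ketone whose carbonyl carbon is attached to the ring and to an ethyl group. Within the unit, C4 is joined to N8 by a triple bond and N8 is joined to S9 by a single bond, and the drawing places a formal positive charge on N8 and a formal negative charge on S9. The second reactant, `[CH:2]#[C:7]Br`, is bromoethyne, in which C7 and C2 are joined by a triple bond. The ketone is separated from the reacting atoms by the benzene ring, and none of its bonds stands among those that change. Two new bonds form in this step, C4-C2 and S9-C7. As drawn, the carbon bearing hydrogen pairs with the carbon bearing the benzene ring, and the carbon bearing bromine pairs with sulfur. C4-N8 is a triple bond on the left and a ring bond on the right, and C2-C7 likewise. The formal charges of the first reactant are absent from `CCC(=O)c1ccc(-[c:4]2[cH:2][c:7](Br)[s:9][n:8]2)cc1`, which holds a new five-membered ring of C4, N8, S9, C7 and C2, where C4 bears the benzene ring, C7 the bromine and C2 the hydrogen. Geometries from B3LYP-D3(BJ)/def2-SVP; on them electronic energies in the gas phase, barriers from the separated molecules. Between M06-2X/def2-TZVP and ωB97M-V/def2-TZVP this step's barrier moves by -1.8 kcal/mol: from 13.7 kcal/mol to 11.9 kcal/mol. Eight of ten of the 298 steps of its class computed alike show a move between -2.5 kcal/mol and -1.2 kcal/mol, with a median of -1.8 kcal/mol: this step lies inside that span. In eight of ten or more of these steps the class's median, added to the barrier at M06-2X/def2-TZVP, gave the barrier at ωB97M-V/def2-TZVP to within 0.7 kcal/mol: on a next step of the class computed alike allow for that much. For this step too the sum came within the allowance: 11.9 kcal/mol, 0.0 kcal/mol from its barrier at ωB97M-V/def2-TZVP.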